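`O=Cc1ccccc1[C:4]1=[CH:5][C:3](=[O:2])[C:8](=[O:10])[O:6]1`

Notes to self, decarbonylation pair. Start with the drawing. The reactant holds a five-membered ring with one oxygen in it. Going round that ring: C4 carries the aryl group and a double bond to C5, C5 carries one hydrogen, C3 is a ketone carbon bearing O2, C8 is a second carbonyl carbon bearing O10, and O6 closes the ring back to C4. So C3 and C8 are neighbouring carbonyl carbons, and C8 sits between C3 and O6. The formyl member is `O=Cc1ccccc1C1=CC(=O)C(=O)O1`, the 1,3-dioxolan-2-yl member is `O=C1C=C(c2ccccc2C2OCCO2)OC1=O`. The whole step, written out for the formyl member: `O=Cc1ccccc1[C:4]1=[CH:5][C:3](=[O:2])[C:8](=[O:10])[O:6]1>>O=Cc1ccccc1[C:4]([CH:5]=[C:3]=[O:2])=[O:6].[C-:8]#[O+:10]`.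

Two bonds break, O6-C8 and C8-C3, and C8 leaves with O10 as carbon monoxide. O6-C4 rises to a double bond, C5-C4 drops to a single bond, C3-C5 rises to a double bond and C8-O10 rises to a triple bond. C4 ends up as an aryl ketone carbon, and C5 and C3 end up in a ketene.

The one change sits out on the aryl ring, on the carbon next to the one joined to C4. It stands on no reacting atom and next to none.

The forecaster reasoned that C4 would turn electron-poor at the transition state and would lean on donation from the aryl ring. A formyl group should pull density out of that ring and should weaken the donation. The saturated carbon of the 1,3-dioxolan-2-yl group was expected to pull weakly. Its oxygen lone pairs might lean toward C4 as well. The forecaster expected a remote effect and put a figure on the gap, with the lower barrier expected for the 1,3-dioxolan-2-yl member.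

The level is ωB97M-V/def2-TZVP//B3LYP-D3(BJ)/def2-SVP in the gas phase and the energies are given in electronic energy, unless something else is named; a barrier is counted from the reactant at its lowest located minimum. On the direction: the blind forecast that the 1,3-dioxolan-2-yl member would have the lower barrier does not hold: the barrier in electronic energy above the reactant at its lowest located minimum at ωB97M-V/def2-TZVP//B3LYP-D3(BJ)/def2-SVP in the gas phase for the formyl member, 27.5 kcal/mol, is lower than that for the 1,3-dioxolan-2-yl member, 29.1 kcal/mol. The blind forecast of 1.0 kcal/mol for the gap by which the 1,3-dioxolan-2-yl member would lie below the other, both barriers taken in electronic energy above the reactant at its lowest located minimum at ωB97M-V/def2-TZVP//B3LYP-D3(BJ)/def2-SVP in the gas phase, came out 2.6 kcal/mol too large. Going from one member to the other, the barrier in electronic energy above the reactant at its lowest located minimum at ωB97M-V/def2-TZVP//B3LYP-D3(BJ)/def2-SVP in the gas phase of the formyl member lies 1.6 kcal/mol below that of the 1,3-dioxolan-2-yl member.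

Now the two transition states. The bond orders are of Wiberg's kind, in the IAO basis and the charges are IAO charges, at B3LYP-D3(BJ)/def2-SVP. The aryl ring hangs on C4, and C4 holds O6. The bond to ask about is O6-C8, then C8-C3. The two members are about the same in the O6-C8 distance, the C8-C3 distance, the charge on O6, the charge on C8 and the charge on C3, all at the transition state.

Each member can also be read on its own, one breaking bond set against the other. At the transition state of the formyl member, C8-C3 is less advanced than O6-C8. O6-C8 is further along than C8-C3 at the transition state of the 1,3-dioxolan-2-yl member. On the path as a whole, the transition state is late in both members.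

As for where the step ends, the reaction energy in electronic energy between the separate, relaxed molecules of the two sides at ωB97M-V/def2-TZVP//B3LYP-D3(BJ)/def2-SVP in the gas phase for the formyl member, 12.8 kcal/mol, is lower than that for the 1,3-dioxolan-2-yl member, 14.4 kcal/mol. Last item, the two barriers once again: the barrier in electronic energy above the reactant at its lowest located minimum at B3LYP-D3(BJ)/def2-SVP in the gas phase for the formyl member, 28.7 kcal/mol, is lower than that for the 1,3-dioxolan-2-yl member, 29.9 kcal/mol.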